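Notes to self on one change in one cycloaddition. As drawn: `C[C:7]#[N+:5][CH2-:9].C[C:8]#[C:6]c1c(F)c(F)c(F)c(F)c1F>>C[C:7]1=[N:5][CH2:9][C:6](c2c(F)c(F)c(F)c(F)c2F)=[C:8]1C`. The alkyne has a triple bond between C8 and C6, with a methyl group on C8 and the varied group on C6. In the pentafluorophenyl member the alkyne is `C[C:8]#[C:6]c1c(F)c(F)c(F)c(F)c1F`, and in the cyclopentyl member it is `C[C:8]#[C:6]C1CCCC1`. Both meet `[CH2-:9][N+:5]#[C:7]C`, which has a methyl group on C7, N5 in the middle and a bare methylene end at C9. Two bonds form, C7-C8 and C9-C6. The product `CC1=NCC(c2c(F)c(F)c(F)c(F)c2F)=C1C` has a five-membered ring. The change therefore sits directly on an atom that gains a bond.

The forecaster reasoned that C9 would attack C6 as a nucleophilic carbon and that electronic effects there would be felt directly along the forming bond. The cyclopentyl group was expected to donate weakly and raise the empty orbital of the alkyne. The pentafluorophenyl group should do the opposite, pulling electron density through its fluorines and lowering that orbital. The forecaster judged that tighter binding in the complex would spend part of this advantage, but that the gain at the saddle point should outweigh it. The forecaster expected the pentafluorophenyl member to have the lower barrier and guessed a size for the gap.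

Unless something else is named, an energy here is an electronic energy at ωB97M-V/def2-TZVP on geometries from B3LYP-D3(BJ)/def2-SVP in the gas phase, and a barrier is counted from the complex of the two partners. On the order of the two members, the blind forecast that the pentafluorophenyl member would have the lower barrier holds: the barrier in electronic energy above the complex of the two partners at ωB97M-V/def2-TZVP//B3LYP-D3(BJ)/def2-SVP in the gas phase for the pentafluorophenyl member, 11.0 kcal/mol, is lower than that for the cyclopentyl member, 14.2 kcal/mol. The blind forecast of 4.0 kcal/mol for the gap by which the pentafluorophenyl member would lie below the other, both barriers taken in electronic energy above the complex of the two partners at ωB97M-V/def2-TZVP//B3LYP-D3(BJ)/def2-SVP in the gas phase, came out 0.8 kcal/mol too large, which counts as a hit. Stated as one difference, the barrier in electronic energy above the complex of the two partners at ωB97M-V/def2-TZVP//B3LYP-D3(BJ)/def2-SVP in the gas phase of the cyclopentyl member lies 3.2 kcal/mol above that of the pentafluorophenyl member.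

Now the two transition states, one bond at a time. By bond order is meant the Wiberg bond order in the IAO basis, by charge the IAO charge, at B3LYP-D3(BJ)/def2-SVP. The transition state is early in both members. The bond to ask about now is C9-C6, at the carbon that carries the varied group. C9-C6 at the transition state of the cyclopentyl member, 2.49 Å, is shorter than that bond at the transition state of the pentafluorophenyl member, 2.64 Å. The other new bond is C7-C8, at the methyl end of the alkyne. C7-C8 at the transition state of the cyclopentyl member, 2.47 Å, is longer than that bond at the transition state of the pentafluorophenyl member, 2.34 Å.

Next, each member on its own. In the optimised structures, C7-C8 at the transition state of the pentafluorophenyl member, 2.34 Å, is shorter than C9-C6, 2.64 Å. For the other member, C7-C8 at the transition state of the cyclopentyl member, 2.47 Å, and C9-C6, 2.49 Å, are about the same. At the transition state of the cyclopentyl member, C9-C6 and C7-C8 are about equally far along.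

Then the charges on the reacting carbons. The two saddle points carry 0.06 e on C7 at the transition state of the pentafluorophenyl member and 0.04 e on C7 at the transition state of the cyclopentyl member. At the alkyne end, the charge on C8 at the transition state of the pentafluorophenyl member, -0.01 e, is more positive than that at the transition state of the cyclopentyl member, -0.07 e. The two members are about the same in the charge on C9 and the charge on C6, all at the transition state.

Where does the step end? Between the two ends of the path, the reaction energy in electronic energy between the minima at the two ends of the path at ωB97M-V/def2-TZVP//B3LYP-D3(BJ)/def2-SVP in the gas phase for the pentafluorophenyl member, -92.6 kcal/mol, is lower than that for the cyclopentyl member, -90.0 kcal/mol.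

One more look at the barriers, on the geometry's own terms. The pentafluorophenyl member has a barrier of 9.7 kcal/mol in electronic energy above the complex of the two partners at B3LYP-D3(BJ)/def2-SVP in the gas phase for the pentafluorophenyl member. The cyclopentyl member has a barrier of 12.7 kcal/mol in electronic energy above the complex of the two partners at B3LYP-D3(BJ)/def2-SVP in the gas phase for the cyclopentyl member.

Does the barrier go along with a bond distance at the transition state?

In this pair the lower barrier in electronic energy above the complex of the two partners at ωB97M-V/def2-TZVP//B3LYP-D3(BJ)/def2-SVP in the gas phase goes with the shorter C7-C8 distance at the transition state.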